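For the reaction `c1(ccc(Cl)cc1)-c1c(c(OC[CH:8]=[CH2:9])nc(-c2ccccn2)c1)C#N.C1CCCCC1[C:6]#[N+:4][O-:7]>>C1CCCC(C1)[C:6]1=[N:4][O:7][C@H:8](COc2nc(-c3ccccn3)cc(c2C#N)-c2ccc(cc2)Cl)[CH2:9]1`, how high is the barrier and how long are the two forming bonds at the saddle point?

On the left, the substrate is a pyridine ring carrying a cyano group, a chlorophenyl group, a second pyridine ring and an ether oxygen. That oxygen is joined to a methylene group, which carries the double bond between C8 and C9, and C9 is the terminal carbon. The cyclohexyl nitrile oxide has its cyclohexyl ring on C6. C6 is triply bonded to N4, which has the positive formal charge, and N4 is joined to O7, which has the negative one. On the right, C9-C6 and C8-O7 are new bonds. C9-C8 drops to a single bond, and C6-N4 is drawn as a double bond. The product holds a new five-membered ring with one nitrogen and one oxygen in it.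

As drawn, the step is a cycloaddition of a nitrile oxide to a terminal alkene.

The forecaster was given the structures, the bonds that change, the method and the questions, and no number. The forecaster judged the alkene to be essentially unactivated. The forecaster reasoned that the aryloxymethyl group was too far from the reacting carbons to conjugate with them and that it should change the intrinsic barrier very little. It thought the cyclohexyl group would bend away from the linear dipole and add little cost. It also thought the cyano-substituted pyridine ring would play no direct part in the bond changes. The forecaster argued that the nitrile oxide could lie against the large polar ring system of the substrate. It reasoned that part of this attraction should be given up at the transition state. It concluded that this loss should raise the barrier above the value for a simple alkene. For the geometry, the forecaster expected the carbon-carbon bond at the terminal carbon to be further formed than the carbon-oxygen bond. It expected C8-O7 to be the longer of the two because that attack fell on the substituted carbon and the oxygen would retain more of its charge.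

The calculation answers both parts of the question.

A neural network potential named OrbMol v2 produced the structures and energies. The potential mimics ωB97M-V with def2-TZVPD. A small network taught on similar steps at the potential's target DFT level corrected both geometries and energies. The zero is the partners' complex, in gas-phase electronic energy.

The step comes with a barrier of 17.8 kcal/mol. The blind forecast of 16.0 kcal/mol for the barrier ended up 1.8 kcal/mol too low. The calculation adds a -42.4 kcal/mol reaction energy from start to end of the path. The start is one located arrangement of the partners, in one conformer, which need not be the lowest.

GFN2-xTB yielded the Wiberg bond orders and the charges. Among the bonds of the reactants, the saddle point shows C9-C8 with a bond order of 1.68 in the transition structure, C6-N4 with a bond order of 2.11 and N4-O7 with a bond order of 1.35.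

The new carbon-carbon bond appears there as C9-C6 with a bond order of 0.28 and a C9-C6 distance of 2.14 Å at the saddle point. The forecast of 2.24 Å for C9-C6 came out 0.10 Å too long. Its partner in the product picture is a C9-C6 distance of 1.51 Å in the path's last minimum.

On the oxygen side, the same picture has C8-O7 of length 1.44 Å at the product end of the path. The saddle point has C8-O7 with a bond order of 0.19 in the transition state and a C8-O7 distance of 2.29 Å in the transition structure. The forecast of 2.38 Å for C8-O7 ended up 0.09 Å too long.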